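`CC(=O)[N-:1]/[N+:4](C)=[N:6]/C.CS[C:2]#[C:5]C`

Start with what sits on the reacting atoms. On the nitrogen chain, N1 carries an acetyl group and a negative charge, N4 carries a methyl group and a positive charge, and N6 carries a methyl group. On the alkyne, C2 carries a methylthio group and C5 carries a methyl group. The reaction as drawn is `CC(=O)[N-:1]/[N+:4](C)=[N:6]/C.CS[C:2]#[C:5]C>>CS[C:2]1=[C:5](C)[N:6](C)[N:4](C)[N:1]1C(C)=O`. The step drawn here, read from left to right, is a 1,3-dipolar cycloaddition of an azimine to an alkyne. The new bonds N6-C5 and N1-C2 link the two molecules. C5-C2 drops to a double bond, and N6-N4 drops to a single bond. The ring of the product has five atoms: three nitrogens and two carbons.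

The forecaster pictured the azimine as a weakly stabilised dipole with a fragile nitrogen framework. It expected distortion toward the transition geometry to cost little. It also expected a good orbital match with the electron-rich alkyne. The forecaster concluded that these two points should keep the barrier down. For the overall energy, the forecaster reasoned that one alkyne pi bond and the weak nitrogen-nitrogen pi bond would be traded for two new sigma bonds to nitrogen. It expected the loss of charge separation to add to the gain. It also expected the mutual repulsion of lone pairs on three adjacent saturated nitrogens to trim that gain.

The level is ωB97M-V/def2-TZVP//B3LYP-D3(BJ)/def2-SVP in the gas phase and the energies are given in electronic energy, unless something else is named; a barrier is counted from the separated molecules. For this saddle point the calculation finds a barrier of 16.5 kcal/mol in electronic energy above the separated molecules at ωB97M-V/def2-TZVP//B3LYP-D3(BJ)/def2-SVP in the gas phase. The blind forecast of 15.0 kcal/mol for the barrier in electronic energy above the separated molecules at ωB97M-V/def2-TZVP//B3LYP-D3(BJ)/def2-SVP in the gas phase came out 1.5 kcal/mol too low, which counts as a hit.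

Now the same structures under other methods. On the geometries optimised at B3LYP-D3(BJ)/def2-SVP, the saddle point's and those of the minima on both sides, the barrier in electronic energy above the separated molecules in the gas phase comes to 9.2 kcal/mol at B3LYP-D3(BJ)/def2-SVP, 19.9 kcal/mol at B3LYP/6-31G(d), 17.4 kcal/mol at M06-2X/def2-TZVP, 8.6 kcal/mol at PBE0-D3(BJ)/def2-SVP and 16.5 kcal/mol at ωB97M-V/def2-TZVP. Each of these can be read against the method that produced the geometries. Going from B3LYP-D3(BJ)/def2-SVP to B3LYP/6-31G(d)//B3LYP-D3(BJ)/def2-SVP, in electronic energy in the gas phase, raises the barrier, counted from the separated molecules, by 10.7 kcal/mol. Next in line, going from B3LYP-D3(BJ)/def2-SVP to M06-2X/def2-TZVP//B3LYP-D3(BJ)/def2-SVP, in electronic energy in the gas phase, raises the barrier, counted from the separated molecules, by 8.1 kcal/mol. Then, going from B3LYP-D3(BJ)/def2-SVP to PBE0-D3(BJ)/def2-SVP//B3LYP-D3(BJ)/def2-SVP, in electronic energy in the gas phase, moves the barrier, counted from the separated molecules, by 0.6 kcal/mol, which counts as about the same.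

The step leads to the ring product. The path ends with a reaction energy of -52.4 kcal/mol in electronic energy between the minima at the two ends of the path at ωB97M-V/def2-TZVP//B3LYP-D3(BJ)/def2-SVP in the gas phase. The same path has a reaction energy of -52.0 kcal/mol in electronic energy between the minima at the two ends of the path at B3LYP-D3(BJ)/def2-SVP in the gas phase. The two sides give a reaction energy of -63.7 kcal/mol in electronic energy between the separate, relaxed molecules of the two sides at ωB97M-V/def2-TZVP//B3LYP-D3(BJ)/def2-SVP in the gas phase. The blind forecast of -47.0 kcal/mol for the reaction energy in electronic energy between the separate, relaxed molecules of the two sides at ωB97M-V/def2-TZVP//B3LYP-D3(BJ)/def2-SVP in the gas phase came out 16.7 kcal/mol too high.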